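`C[C:9](=[O:3])[CH:6]=[C:1]=[O:4].N#Cc1cccc([CH:7]=[O:10])c1>>C[C:9]1=[CH:6][C:1](=[O:4])[O:10][C@H:7](c2cccc(C#N)c2)[O:3]1`

`Cl[C:9]([CH:6]=[C:1]=[O:4])=[O:3].N#Cc1cccc([CH:7]=[O:10])c1>>N#Cc1cccc([C@H:7]2[O:3][C:9](Cl)=[CH:6][C:1](=[O:4])[O:10]2)c1`

The pair shown is made of two reactions of a single class: from left to right as drawn, a [4+2] cycloaddition of an alpha-oxoketene with a carbonyl compound to a 1,3-dioxin-4-one each time.

In the methyl member and the chloro member alike, one partner on the left-hand side is the same aldehyde: a benzene ring bearing a cyano group and, meta to it, the carbonyl group of C7 and O10. The other partner in both is a ketene chain, in which C1 carries O4 and is double-bonded to C6, and C6 is bonded to the acyl carbon C9, which carries the carbonyl oxygen O3. The right-hand side of each member is a single molecule built on a six-membered ring with two ring oxygen atoms. Going round that ring, the atoms are C9, C6, C1, O10, C7 and O3. Two bonds are new on the right-hand side, O3-C7 and C1-O10, and they join the two partners. No connection between atoms is gone; double bonds are. O3-C9 drops to a single bond, C6-C1 drops to a single bond and C7-O10 drops to a single bond, while C9-C6 rises to a double bond. The one group changed from one member to the other stands on C9: a methyl group in the methyl member, a chlorine atom in the chloro member. It sits on C9 on each side, on the acyl carbon on the left and on a ring carbon on the right. C9 is itself an atom whose bonds change, and O3, one end of a new bond, is its direct neighbour.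

A difference of 1.0 kcal/mol or less is too close to call; above that, the lower reaction energy is the more negative or less positive one; only the level changes; the reaction energies stay electronic and in the gas phase; either member's reaction energy is a difference between the separate, relaxed molecules of the two sides: right-hand side less left-hand side; the same structures, those optimised at B3LYP-D3(BJ)/def2-SVP, are used at both levels. For the reaction energy at M06-2X/def2-TZVP the calculation returns -30.4 kcal/mol for the methyl member and -19.4 kcal/mol for the chloro member: the methyl member is lower in reaction energy by 11.0 kcal/mol. At ωB97M-V/def2-TZVP, -28.7 kcal/mol is computed as the reaction energy of the methyl member, -17.5 kcal/mol as that of the chloro member, so that the methyl member lies 11.2 kcal/mol lower. Subtracting the methyl member's reaction energy from the chloro member's gives the energy of a formal exchange: the chloro member's reaction forwards, the methyl member's backwards. Putting ωB97M-V/def2-TZVP in place of M06-2X/def2-TZVP shifts the methyl member's reaction energy by +1.7 kcal/mol and the chloro member's by +1.9 kcal/mol; with its sign, the difference is +11.0 kcal/mol before and +11.2 kcal/mol after the change, 0.2 kcal/mol apart. From 468 reactions of this class 824 pairs were formed and counted: by size, reaction energies shift by 1.9 kcal/mol in the median and differences change by 0.3 kcal/mol; eight in ten differences change by no more than 0.5 kcal/mol; 567 pairs can be ranked at M06-2X/def2-TZVP, and at ωB97M-V/def2-TZVP the ranking is unchanged in 527, reversed in none and lost, as too close, in 40; that count includes this pair. On a further pair from this class, the difference at M06-2X/def2-TZVP serves as the estimate at ωB97M-V/def2-TZVP, to within 0.5 kcal/mol eight times out of ten; the ranking is kept in 527 of 567 ranked pairs; for a single reaction energy the median shift is 1.9 kcal/mol, two times the difference's 0.3 kcal/mol or more; whether either level is right in itself, these counts do not say. For this pair the rule is off by 0.2 kcal/mol, a miss within the 0.5 kcal/mol that covers eight pairs in ten; at M06-2X/def2-TZVP as at ωB97M-V/def2-TZVP, the lower reaction energy belongs to the methyl member.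

How often such an estimate holds was counted on some computed cases of the class; for further cases it may hold less often.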